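`N#C[C:6]#[C:5]C#N.C[BH:3]C`

C6-B3 has to form, C5-H3 has to form and B3-H3 has to break, labelled in this drawing: `N#C[C:6]#[C:5]C#N.C[BH:3]C>>C[B:3](C)/[C:6](C#N)=[CH:5]/C#N`. As drawn, from left to right, this step is a hydroboration of an alkyne by a free monomeric borane, boron and hydrogen adding to one side over four centres. On the left stands dicyanoacetylene, `N#C[C:6]#[C:5]C#N`, a chain of four carbons with the triple bond C6-C5 in the middle and a cyano group on each of C6 and C5. Its partner is dimethylborane, `C[BH:3]C`, with two methyl groups on boron B3 and the hydrogen H3 bonded to that boron. On the right stands one molecule, the alkene `C[B:3](C)/[C:6](C#N)=[CH:5]/C#N`. Two bonds form: C6-B3 puts the boron on C6, and C5-H3 puts the hydrogen on C5. One bond breaks: B3-H3. The link C6-C5 is drawn triple on the left and double on the right. As drawn, B3 and H3 stand on the same side of that double bond, and the two cyano groups share the opposite side. Energies, geometries and harmonic frequencies alike come from B3LYP-D3(BJ)/def2-SVP, gas phase; for both reaction energies the reactant side's energy is taken off the product side's: a difference between the separate, relaxed molecules of the two sides; throughout this class two molecules become one. This step's reaction energy: -56.0 kcal/mol in electronic energy, -52.3 kcal/mol with zero-point energy; the correction is +3.7 kcal/mol. The correction is a change in zero-point energy, the energy that every vibration keeps even at absolute zero: two molecules end as one, so free motion has turned into further vibrations, and the product side holds more zero-point energy. Across all classes, over 22,029 computed steps in which two molecules become one (none larger than 28 non-hydrogen atoms), the median correction is +4.5 kcal/mol, four in five from +3.4 kcal/mol to +5.6 kcal/mol; for a step whose class is not counted, that gives: electronic reaction energy plus 4.5 kcal/mol, margin 1.1 kcal/mol. That margin comes from the classes counted, most of them cycloadditions, and holds less often outside them. The 104 steps counted for this class have their median correction at +4.4 kcal/mol, and four in five of the corrections lie between +3.8 kcal/mol and +4.6 kcal/mol; the step told here stands under that range. Knowing the class sharpens the estimate: add 4.4 kcal/mol to the electronic reaction energy of a further step to reach the one with zero-point energy, margin 0.6 kcal/mol, as far as that range reaches from the median; such a margin covers the correction alone and says nothing of how accurate either reaction energy is. For this step the coarser estimate is -51.5 kcal/mol, the computed value -52.3 kcal/mol: 0.8 kcal/mol away, inside the coarser rule's margin of 1.1 kcal/mol. With the class's median instead, -56.0 kcal/mol plus 4.4 kcal/mol makes -51.6 kcal/mol, 0.7 kcal/mol away from the computed -52.3 kcal/mol, outside the class's margin of 0.6 kcal/mol; on this step the class's rule is the closer of the two.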